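Student: When this ring falls apart, which bonds go, in what sequence, and how high is the climb?

Start with what the drawing shows. The reactant `C[CH:3]1[CH2:4][O:8][CH2:7][CH:6]1N` is a saturated ring of five atoms: O8 sits between the methylene carbon C4 and the carbon C7, C7 is joined to C6, C6 to C3, and C3 closes the ring back to C4. C6 carries an amino group and C3 carries a methyl group. H7 is one of the hydrogens on C7. The products are `N[CH2:6][CH:7]=[O:8]` and `C[CH:3]=[CH2:4]`. To get there, C4-O8 breaks and C6-C3 breaks, which frees C3 and C4 as the alkene. C7-H7 breaks and C6-H7 forms, so the hydrogen moves to the neighbouring carbon. C7-O8 rises to a double bond, and C3-C4 rises to a double bond. The reacting atoms form a ring of six atoms at the transition state.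

What would one expect from these structures alone? The forecaster reasoned that the lone pairs on oxygen and on the amino nitrogen could drive the ring opening, so that the heavy-atom bonds should loosen ahead of the hydrogen. It reasoned that the hydrogen would start to move only once C6 had become short of electrons. The forecaster pictured C7-H7 stretching as the hydrogen leans over, and expected C6-H7 to close afterwards. The forecaster argued that so much breaking ahead of the transfer should put the transition state late on the path. It concluded that the path would run in two stages, ring opening and then hydrogen shift, over one transition state. The forecaster judged that breaking two ring bonds with a hydrogen shift on top should be very demanding, and it expected a barrier to suit.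

Now walk along the computed path. Two conventions come in here: the bond orders are of Wiberg's kind, in the IAO basis, and what follows is electronic energy at B3LYP-D3(BJ)/def2-SVP in the gas phase wherever nothing else is named, with each barrier counted from the minimum at the reactant end of the path. Look at the two ring bonds and at where H7 stands at the start of the stretch: 1% into the stretch of the path in which the bonds change, the electronic energy at B3LYP-D3(BJ)/def2-SVP in the gas phase stands at 21.4 kcal/mol above the minimum at the reactant end of the path; C6-H7 is 2.17 Å long (bond order 0.00), C7-H7 is 1.10 Å long (0.93), C4-O8 is 1.64 Å long (0.87), C6-C3 is 1.78 Å long (0.86).

The next thing to ask is how the two ring bonds relate to each other. In the calculation, along the path C6-C3 and C4-O8 change together. Set against the hydrogen, along the path C7-H7 lags behind C4-O8, and along the path C6-C3 changes before C6-H7. Regarding the two bonds to H7 themselves, the blind forecast that C7-H7 would change before C6-H7 along the path does not hold: along the path C7-H7 and C6-H7 change together.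

Where on this stretch is the top? The calculation finds that the transition state lies at 68% of the stretch of the path in which the bonds change. On its character: the blind forecast that the transition state would be late does not hold: judged by how far the bond changes have come, the transition state is central. The forecast that the path would run in two stages does not hold: the path has a single stage.

Then look at the product end, with an eye on which carbon H7 belongs to and on the gap between the fragments: 100% into the stretch of the path in which the bonds change, the electronic energy at B3LYP-D3(BJ)/def2-SVP in the gas phase stands at 42.3 kcal/mol above the minimum at the reactant end of the path; C6-H7 is 1.15 Å long (bond order 0.82), C7-H7 is 1.73 Å long (0.07), C4-O8 is 2.62 Å long (0.01), C6-C3 is 2.90 Å long (0.01).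

That leaves the height. The top of the path corresponds to a 71.5 kcal/mol barrier in electronic energy above the minimum at the reactant end of the path at B3LYP-D3(BJ)/def2-SVP in the gas phase. The same geometries give a 77.4 kcal/mol barrier in electronic energy above the minimum at the reactant end of the path at ωB97M-V/def2-TZVP//B3LYP-D3(BJ)/def2-SVP in the gas phase. As for the height, the blind forecast of 72.0 kcal/mol for the barrier in electronic energy above the minimum at the reactant end of the path at B3LYP-D3(BJ)/def2-SVP in the gas phase was 0.5 kcal/mol too high, which counts as a hit.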